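`O=[CH:4][NH:3][CH3:8]`

A formyl group and a methyl group sit on the nitrogen N3 of the reactant, and N3 also bears one hydrogen of its own: `O=[CH:4][NH:3][CH3:8]>>[NH:3]=[CH2:8].O=[CH2:4]`. Its class: steps of two public data sets, computed anew, in which bonds between the same elements form, break and change their order in the same pattern. The reactant `[CH3:8][NH:3][CH:4]=O` is a formamide with a methyl group on its nitrogen: an open chain with no ring and no formal charge. C4 is the carbonyl carbon of the formyl group, and it holds the doubly bonded oxygen, one hydrogen and N3. C8 is the methyl carbon, and it holds N3 and three hydrogens, one of which is H8. The carbon-oxygen double bond on C4 is drawn on both sides of the arrow. The hydrogen on N3 stays on N3, and the two unnamed hydrogens on C8 stay on C8. Two bonds break in this step: N3-C4, the amide link between the nitrogen and the carbonyl carbon, and C8-H8, a bond of the methyl group. One bond forms, C4-H8, and C8-N3 rises to a double bond. At the saddle point the reacting atoms C4, N3, C8 and H8 form a ring of four atoms. One molecule gives two: methanimine `[CH2:8]=[NH:3]`, with its new double bond between C8 and N3, and formaldehyde `[CH2:4]=O`, in which C4 now bears the oxygen and two hydrogens, the former H8 among them. Both barriers are electronic energies in the gas phase, counted from the minimum at the reactant end of the path, on geometries from B3LYP-D3(BJ)/def2-SVP. The barrier of this step: 94.0 kcal/mol at M06-2X/def2-TZVP; 92.9 kcal/mol at ωB97M-V/def2-TZVP; the move, -1.1 kcal/mol. Of its class 86 steps are computed alike: for them that move has a median of -1.1 kcal/mol, and eight of ten lie between -2.0 kcal/mol and -0.3 kcal/mol: this step lies inside that span. A next step of this class computed alike: its barrier at M06-2X/def2-TZVP plus the class's median, give or take 0.9 kcal/mol, is what to expect at ωB97M-V/def2-TZVP: it held in eight of ten or more of these steps. For this step the sum is 92.9 kcal/mol and the barrier at ωB97M-V/def2-TZVP 92.9 kcal/mol: 0.0 kcal/mol apart, within the allowance; without the median added the miss is 1.1 kcal/mol; this step is itself among the 86 steps counted.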